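Student: How far does the barrier of this step shift between the two kinds of calculation, where does it stand among its like, and what do I allow for on a next one?

Tutor: Take the bonds that have to be made and broken from the drawing: `C=[C:5]=[CH2:6].C[O:3][C:2](=O)CN>>C=[C:5]([O:3]C)[CH2:6][C:2](=O)CN`. This step is classed by the bonds that change in it: a carbon-carbon bond forms, a carbon-oxygen bond forms, a carbon-oxygen bond breaks and a carbon-carbon double bond becomes a single bond; the other members are steps that start from two molecules, taken from a public data set and computed anew, that share this pattern. The sorting looks at the changing bonds and at which of them share an atom, at nothing beyond in the molecules; the members hold up to 10 non-hydrogen atoms. Two bonds have to form, C6-C2 and C5-O3, and one has to break, C2-O3, while C6-C5 drops to a single bond. One molecule is allene, three carbons in a row joined by two double bonds: C5 is the central carbon and C6 is one of its methylene ends. The other is the methyl ester of glycine. Its ester carbon C2 bears a carbonyl oxygen, O3 of the methoxy group, and a methylene that carries a primary amino group. At the saddle point, C2, O3, C5 and C6 form a ring of four atoms. In the product, C2 is a ketone carbon bearing C6, its carbonyl oxygen and the aminomethyl group. C6 is a methylene joining C2 to C5, and C5 bears the methoxy group through O3 and a double bond to the other methylene end, which makes the new unit an enol ether.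

Both barriers are electronic energies in the gas phase, counted from the separated molecules, on geometries from B3LYP-D3(BJ)/def2-SVP. This step's barrier reads 49.7 kcal/mol at B3LYP-D3(BJ)/def2-SVP and 54.7 kcal/mol at ωB97M-V/def2-TZVP, a move by +5.0 kcal/mol. In its class, 179 steps computed alike, the same change comes to +5.3 kcal/mol in the median and to between +2.7 kcal/mol and +9.2 kcal/mol in eight of ten: this step lies inside that span. The barrier at ωB97M-V/def2-TZVP of a next step computed alike is estimated by its barrier at B3LYP-D3(BJ)/def2-SVP with the class's median added, give or take 3.9 kcal/mol: it held in eight of ten or more of these steps. Left as it stands, this step's 49.7 kcal/mol at B3LYP-D3(BJ)/def2-SVP lies 5.0 kcal/mol from its barrier at ωB97M-V/def2-TZVP; once the median is added the distance is 0.3 kcal/mol (the sum: 55.0 kcal/mol): within the allowance. This step belongs to the 179 steps counted.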